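`Brc1ccc([C@@H:1]2[CH:5]=[CH:7][S:4]2)cc1>>Brc1ccc(/[CH:1]=[CH:5]/[CH:7]=[S:4])cc1`

`CC(C)O[C@H:1]1[CH:5]=[CH:7][S:4]1>>CC(C)O/[CH:1]=[CH:5]/[CH:7]=[S:4]`

The pair shown is made of two reactions of a single class: from left to right as drawn, a four-electron ring opening of a 2H-thiete each time.

One swap separates the two drawings: the group on C1. In the 4-bromophenyl member, C1 carries a benzene ring with bromine para to the point of attachment. In the isopropoxy member, C1 carries an isopropyl group through an oxygen atom. The labels are the same in both, and one bond account serves the pair.

Left-hand side, each member: a four-membered ring of C1, C5, C7 and S4, with a double bond between C5 and C7. Right-hand side, each member: an open chain, C1 to C5 to C7 to S4, with sulfur at one end and the changed group at the other.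

Bonds to note: S4-C1 breaks, and the ring is gone. C7-C5 drops to a single bond. The right-hand side has two double bonds that the left-hand side lacks: C5-C1 rises to a double bond, and S4-C7 rises to a double bond.

Position of the group: bonded directly to C1 on both sides, on an atom whose bonds change. On the left, C1 is the ring carbon bonded to S4. On the right, C1 is the chain end, double-bonded to C5.

Two reaction energies within 1.0 kcal/mol of each other are too close to call; otherwise the more negative one is named as the lower; the four reaction energies are electronic energies, computed for the gas phase; structures are not part of the comparison: reactants and products are those optimised at B3LYP-D3(BJ)/def2-SVP for both levels; a reaction energy is, for both members, the difference between the reactant and the product, each at its lowest located minimum, left-hand side subtracted from right-hand side.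

At B3LYP-D3(BJ)/def2-SVP the 4-bromophenyl member shows a reaction energy of -14.5 kcal/mol, the isopropoxy member one of -17.6 kcal/mol: the isopropoxy member is lower in reaction energy by 3.1 kcal/mol.

For the reaction energy at ωB97M-V/def2-TZVP the calculation returns -6.7 kcal/mol for the 4-bromophenyl member and -11.2 kcal/mol for the isopropoxy member; the isopropoxy member's reaction energy is the lower of the two, by 4.5 kcal/mol.

The isopropoxy member's reaction energy less the 4-bromophenyl member's equals the energy of an exchange on paper, in which the isopropoxy member's reaction runs forwards and the 4-bromophenyl member's backwards.

On going from B3LYP-D3(BJ)/def2-SVP to ωB97M-V/def2-TZVP the reaction energy of the 4-bromophenyl member shifts by +7.8 kcal/mol, the one of the isopropoxy member by +6.4 kcal/mol; with its sign, the difference is -3.1 kcal/mol before and -4.5 kcal/mol after the change, 1.4 kcal/mol apart.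

From 45 reactions of this class 54 pairs were formed and counted: this change of level shifts a reaction energy by 6.2 kcal/mol and the difference within a pair by 1.0 kcal/mol, median sizes; in eight pairs out of ten the difference changes by at most 1.8 kcal/mol; a lower member can be named at B3LYP-D3(BJ)/def2-SVP in 40 pairs: at ωB97M-V/def2-TZVP the same member is lower in 35, the other in none, and the call is too close in 5; that count includes this pair.

If the pair is a new one of this class, the difference at ωB97M-V/def2-TZVP can be put equal to the one at B3LYP-D3(BJ)/def2-SVP, a rule that is off by 1.8 kcal/mol or less eight times out of ten; the lower member stays the lower in 35 of 40 pairs that can be ranked; the 1.0 kcal/mol of a difference compares with 6.2 kcal/mol for a reaction energy on its own: at least double; the counts compare one setting with the other and give no verdict on either level.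

Carried over unchanged, this pair's difference would be off by 1.4 kcal/mol, within the 1.8 kcal/mol allowed; the isopropoxy member stays the lower member, at B3LYP-D3(BJ)/def2-SVP and at ωB97M-V/def2-TZVP.

How often such an estimate holds was counted on some computed cases of the class; for further cases it may hold less often.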